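Three bonds have to change in `C[C:10]1=[C:9](c2ccncc2)[CH2:5][CH:11]=[CH:3][CH2:6]1>>C[c:10]1[c:9](-c2ccncc2)[cH:5][cH:11][cH:3][cH:6]1.[H][H]`: H5-H6 forms, while H5-C5 and C6-H6 break. What does the drawing tell us before any energy is brought in? The six-membered ring runs C10, C9, C5, C11, C3, C6. C5 and C6 each carry two hydrogens and are separated by two ring atoms on either side. C9-C10 and C3-C11 are the double bonds as drawn, with a methyl group on C10 and a pyridine ring on C9. The step drawn here, read from left to right, is a loss of dihydrogen from a cyclohexa-1,4-diene to an arene.

What has to be known next? How high is the saddle point, in which kind of energy, and measured from where? Can one figure stand for the barrier at all, or does each convention give its own? One convention comes first: barriers are counted from the reactant at its lowest located minimum; unless something else is named they are given in electronic energy, in the gas phase, at ωB97M-V/def2-TZVP//B3LYP-D3(BJ)/def2-SVP. For that starting case the calculation gives a 49.1 kcal/mol barrier in electronic energy above the reactant at its lowest located minimum at ωB97M-V/def2-TZVP//B3LYP-D3(BJ)/def2-SVP in the gas phase.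

A sceptic asks at once what the bare electronic energy leaves out. What happens once zero-point energy is included? The count then reads a 44.7 kcal/mol barrier in electronic energy with zero-point energy above the reactant at its lowest located minimum at ωB97M-V/def2-TZVP//B3LYP-D3(BJ)/def2-SVP in the gas phase. And with enthalpy as the measure? The saddle point stands at a 44.1 kcal/mol barrier in enthalpy above the reactant at its lowest located minimum at ωB97M-V/def2-TZVP//B3LYP-D3(BJ)/def2-SVP in the gas phase. What of free energy? Here the answer is a 45.5 kcal/mol barrier in free energy (harmonic, 1 atm) above the reactant at its lowest located minimum at ωB97M-V/def2-TZVP//B3LYP-D3(BJ)/def2-SVP in the gas phase. Does the handling of the low modes matter? The alternative treatment yields a 45.2 kcal/mol barrier in free energy (low modes after Grimme, 1 atm) above the reactant at its lowest located minimum at ωB97M-V/def2-TZVP//B3LYP-D3(BJ)/def2-SVP in the gas phase.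

One choice remains open within free energy. A standard state fixes the reference concentration of each dissolved species, and its free energy is referred to that concentration. With the other reference, the harmonic treatment gives a 45.5 kcal/mol barrier in free energy (harmonic, 1 M) above the reactant at its lowest located minimum at ωB97M-V/def2-TZVP//B3LYP-D3(BJ)/def2-SVP in the gas phase. The corresponding figure for the alternative treatment is a 45.2 kcal/mol barrier in free energy (low modes after Grimme, 1 M) above the reactant at its lowest located minimum at ωB97M-V/def2-TZVP//B3LYP-D3(BJ)/def2-SVP in the gas phase.

From where is all of this counted? One molecule stands left of the arrow, so no complex of two partners enters the count. The path has its own end point, though, and that minimum is a starting point in its own right. Counting from it, the calculation arrives at a 49.1 kcal/mol barrier in electronic energy above the minimum at the reactant end of the path at ωB97M-V/def2-TZVP//B3LYP-D3(BJ)/def2-SVP in the gas phase.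

Where, then, does the step lead? The step has a reaction energy in electronic energy between the minima at the two ends of the path at ωB97M-V/def2-TZVP//B3LYP-D3(BJ)/def2-SVP in the gas phase that comes to 0.4 kcal/mol. The path has a reaction energy in electronic energy between the minima at the two ends of the path at B3LYP-D3(BJ)/def2-SVP in the gas phase that comes to -2.4 kcal/mol.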